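Methyl member: `C[C:3]#[N+:2][O-:7].C/[N:9]=[CH:5]/CC(F)F>>C[C:3]1=[N:2][O:7][C@H:5](CC(F)F)[N:9]1C`. Vinyl member: `C=C[C:3]#[N+:2][O-:7].C/[N:9]=[CH:5]/CC(F)F>>C=C[C:3]1=[N:2][O:7][C@H:5](CC(F)F)[N:9]1C`. As drawn, from left to right, either reaction is a 1,3-dipolar cycloaddition of a nitrile oxide to an imine.

Same in both members: the imine partner. N9 carries a methyl group and is double-bonded to C5; C5 carries one hydrogen and a methylene joined to a carbon with two fluorines and one hydrogen. The nitrile oxide core is shared too: C3 is triple-bonded to N2, N2 has the formal positive charge and is bonded to O7, and O7 has the formal negative charge. Two bonds form in each reaction: C3-N9 and O7-C5. N9-C5 drops to a single bond. C3-N2, drawn triple in the nitrile oxide, is drawn double in the product. No bond breaks outright in the drawing, and the formal charges are gone from the product. The one change sits on C3, an atom that gains a bond: the methyl member has a methyl group there, the vinyl member a vinyl group, whose carbon-carbon double bond stays intact. Each product is a five-membered ring of one oxygen, two nitrogens and two carbons: C3 double-bonded to N2, N2 bonded to O7, O7 to C5, C5 to N9, N9 back to C3. C5 is a stereocentre in both products.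

No structure is optimised anew for either level: the geometries are those of B3LYP-D3(BJ)/def2-SVP; the zero of both barriers is the separated molecules; all barriers here are electronic energies in the gas phase; two barriers that lie 1.0 kcal/mol or less apart count as too close to call. The methyl member's barrier stands at 5.4 kcal/mol and the vinyl member's at 2.7 kcal/mol at B3LYP-D3(BJ)/def2-SVP; the gap is 2.7 kcal/mol, and the lower barrier is the vinyl member's. The methyl member comes to a barrier of 9.7 kcal/mol at ωB97M-V/def2-TZVP, the vinyl member to one of 7.8 kcal/mol: the vinyl member has the lower barrier, by 1.9 kcal/mol. Going from B3LYP-D3(BJ)/def2-SVP to ωB97M-V/def2-TZVP, the barrier of the methyl member moves by +4.3 kcal/mol, that of the vinyl member by +5.1 kcal/mol: the gap (the vinyl member's barrier less the methyl member's) goes from -2.7 kcal/mol to -1.9 kcal/mol and so moves by 0.8 kcal/mol. Over 70 counted pairs, made of 61 reactions of this class, the median size of a barrier's move is 4.0 kcal/mol, that of a gap's move 0.6 kcal/mol; 1.0 kcal/mol or less is the move of eight gaps in ten; where the gap is called at B3LYP-D3(BJ)/def2-SVP, in 59 pairs, the order holds at ωB97M-V/def2-TZVP in 45, turns in 1 and is too close to call in 13; this pair is one of those counted. Where a further pair of the class comes in, take the gap at B3LYP-D3(BJ)/def2-SVP as the estimate of the gap at ωB97M-V/def2-TZVP, usually to within 1.0 kcal/mol; a single barrier is another matter: its median move, 4.0 kcal/mol, is at least twice the gap's, 0.6 kcal/mol; none of these numbers says how accurate either level is. This pair's gap moves by 0.8 kcal/mol, within the allowance of 1.0 kcal/mol; and the order stands: the lower barrier is the vinyl member's at B3LYP-D3(BJ)/def2-SVP and at ωB97M-V/def2-TZVP.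

How often such an estimate holds was counted on some computed cases of the class; for further cases it may hold less often.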